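`CC(=O)N(C)c1ccccc1-[c:2]1[n:6][n:9][n:4](C)[n:7]1`

Look first at what hangs on the reacting atoms in the drawing, a benzene ring on C2 and a methyl group on N4: `CC(=O)N(C)c1ccccc1-[c:2]1[n:6][n:9][n:4](C)[n:7]1>>CC(=O)N(C)c1ccccc1[C:2]#[N+:7][N-:4]C.[N:6]#[N:9]`. The step drawn here, read from left to right, is a loss of dinitrogen from a 2-substituted tetrazole to a nitrile imine.

The reactant, `CC(=O)N(C)c1ccccc1-[c:2]1[n:6][n:9][n:4](C)[n:7]1`, carries a tetrazole, a five-membered ring of four nitrogen atoms and one carbon atom. Going round that ring from the carbon, the atoms run C2, N6, N9, N4, N7, and N7 closes back onto C2. N4 therefore stands between N9 and N7, and C2 stands between N6 and N7. The benzene ring is substituted on two neighbouring carbons: one holds C2, and the other holds an amide nitrogen bearing a methyl group and an acetyl group. The reactant is drawn with no formal charges.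

The product side has two molecules. One is the nitrile imine, `C[N-:4][N+:7]#[C:2]c1ccccc1N(C)C(C)=O`, with an open chain of C2, N7 and N4 in place of the ring. N7 carries a formal positive charge and N4 a formal negative charge. The other is dinitrogen, `[N:6]#[N:9]`, made up of N6 and N9.

Two bonds break: C2-N6 and N4-N9. N6 and N9 leave as a pair, still bonded to each other. No new bond joins two atoms that were apart in the reactant. C2-N7 and N9-N6 are both bonds of the tetrazole ring, and each is drawn as a triple bond on the product side.

The energies are electronic, in the gas phase; both levels are run on one set of geometries, from B3LYP-D3(BJ)/def2-SVP; by reaction energy is meant the difference between the separate, relaxed molecules of the two sides. From B3LYP/def2-SVP to B3LYP-D3(BJ)/def2-SVP this step's reaction energy goes from 21.9 kcal/mol to 24.2 kcal/mol; that is a shift of +2.3 kcal/mol. For this class (274 counted steps), the shift has a median of +3.6 kcal/mol, eight of ten from +2.9 kcal/mol to +4.3 kcal/mol; this step is among those counted and lies under that span. For a further step of this class, add 3.6 kcal/mol to its reaction energy at B3LYP/def2-SVP to estimate the one at B3LYP-D3(BJ)/def2-SVP, give or take 0.7 kcal/mol (how far that span reaches from its median); such a margin covers the move from one level to the other and says nothing of the error left at the second. Worked on this step, 21.9 kcal/mol plus 3.6 kcal/mol makes 25.5 kcal/mol, where B3LYP-D3(BJ)/def2-SVP gives 24.2 kcal/mol, a gap of 1.3 kcal/mol, outside the margin.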